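The forecaster pictured an addition of the hydroxyl bond across the carbon-nitrogen double bond on seeing `[NH:5]=[CH2:9].C=C(C)C(=O)[OH:4]>>C=C(C)C(=O)[O:4][NH:5][CH3:9]`. Partner A is `C=C(C)C(=O)[OH:4]`, which bears O4 and H4, and partner B is `[CH2:9]=[NH:5]`, which bears N5 and C9. The drawn structures fix the bookkeeping: N5-O4 and C9-H4 form, O4-H4 breaks, and C9-N5 drops to a single bond. The reacting atoms O4, H4, C9 and N5 form a ring of four atoms at the transition state.

Which way round does this addition run? In the product O4 sits on N5 and the former H4 sits on C9. The forecaster reasoned that this polarity was inverted. Ordinary heterolytic thinking would send the proton to the nitrogen lone pair and the oxygen to the carbon. The forecaster argued that here the two roles were swapped. N5 would have to act as the nucleophile toward an oxygen that should be a poor electrophile. C9 would have to accept a hydrogen that might travel in a hydride-like or atom-like way. Delivery across a four-membered ring should add to the cost. The forecaster judged that both features would make the transition state expensive.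

What should the balance of bonds say about the position of the saddle point? The forecaster reasoned that a strong hydroxyl bond and the imine pi bond would be traded for a new carbon-hydrogen bond and a weak nitrogen-oxygen single bond. The forecaster concluded that this exchange should be unfavourable and that the product should lie above the separated molecules. A transition state on such a step should resemble the product and should be late. N5-O4 would then be fairly short already, and O4-H4 would be clearly stretched past its equilibrium length. The forecaster guessed one value for the barrier and one length for each of these two bonds.

Now the calculation. How is the energy at the saddle point shared out? The path has a single stage. Unless something else is named, an energy here is an electronic energy at ωB97M-V/def2-TZVP on geometries from B3LYP-D3(BJ)/def2-SVP in the gas phase, and a barrier is counted from the separated molecules. Split by partner at the transition state, the 77.1 kcal/mol of electronic energy to distort partner A, the 12.1 kcal/mol of electronic energy to distort partner B and the electronic interaction energy of -18.9 kcal/mol between them add up to the barrier of 70.3 kcal/mol in electronic energy above the separated molecules at B3LYP-D3(BJ)/def2-SVP in the gas phase.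

How high is the step, then? The computed climb comes out as a barrier in electronic energy above the separated molecules at ωB97M-V/def2-TZVP//B3LYP-D3(BJ)/def2-SVP in the gas phase that comes to 79.7 kcal/mol. The blind forecast of 52.0 kcal/mol for the barrier in electronic energy above the separated molecules at ωB97M-V/def2-TZVP//B3LYP-D3(BJ)/def2-SVP in the gas phase was 27.7 kcal/mol too low.

Where do the atoms stand at that saddle point? The bond that has to break comes first. The hydroxyl bond has O4-H4 at 0.97 Å at the reactant end of the path and O4-H4 at 1.50 Å at the transition state. The forecast of 1.32 Å for O4-H4 was 0.18 Å too short.

The new link between oxygen and nitrogen comes next. Along the path the optimised structures have N5-O4 at 1.44 Å at the product end of the path and N5-O4 at 2.07 Å at the transition state. The forecast of 1.78 Å for N5-O4 was 0.29 Å too short. On the carbon side of the ring stand C9-H4 at 1.24 Å and C9-H4 at 1.10 Å at the product end of the path.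

Which way does charge travel between the partners? Bond orders are Wiberg bond orders in the IAO basis and charges are IAO charges, at B3LYP-D3(BJ)/def2-SVP. Partner A has taken up 0.09 e of charge at the transition state, and partner B has given up 0.09 e of charge at the transition state. The nitrogen atom appears as N5 with a charge of -0.40 e at the reactant end of the path and as N5 with a charge of -0.19 e at the transition state. The imine carbon appears as C9 with a charge of -0.09 e at the reactant end of the path and as C9 with a charge of -0.29 e at the transition state. On partner A the calculation has O4 with a charge of -0.47 e at the reactant end of the path and O4 with a charge of -0.44 e at the transition state. The transferring atom shows H4 with a charge of 0.36 e at the reactant end of the path and H4 with a charge of 0.28 e at the transition state.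

What moves in the motion that crosses the saddle? The transition state has a single imaginary frequency of 1311i cm-1. O4-H4 makes up 70% of the stretching of the three forming and breaking bonds in the imaginary mode, and C9-H4 makes up 30% of the stretching of the three forming and breaking bonds in the imaginary mode. N5-O4 makes up 0% of the stretching of the three forming and breaking bonds in the imaginary mode.

How far have the bonds come at the transition state? The optimised structure carries a bond order of 0.57 for C9-H4 at the transition state, a bond order of 0.50 for N5-O4 and a bond order of 0.27 for O4-H4. Between carbon and nitrogen stands a bond order of 1.36 for C9-N5. C9-H4 has made 60% of its change in bond order, and N5-O4 has made 52% of its change in bond order. O4-H4 has made 67% of its change in bond order. The three forming and breaking bonds have made 60% of their change in bond order on average. The blind forecast that the transition state would be late does not hold: this is a central transition state.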